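`C[N+:8](=[CH2:6])[N-:4]C(=O)C(F)(F)F.FC(F)(F)C[C:5]#[CH:7]>>C[N:8]1[CH2:6][CH:7]=[C:5](CC(F)(F)F)[N:4]1C(=O)C(F)(F)F`

`C[N+:8](=[CH2:6])[N-:4]C(=O)C(F)(F)F.c1coc(C[C:5]#[CH:7])n1>>C[N:8]1[CH2:6][CH:7]=[C:5](Cc2ncco2)[N:4]1C(=O)C(F)(F)F`

Each of the two reactions drawn here, read from left to right, is a 1,3-dipolar cycloaddition of an azomethine imine to an alkyne.

The trifluoromethyl member and the oxazol-2-yl member share one azomethine imine. In it a methyl group and a methylene end, C6, stand on the cationic N8, and N8 is bonded to the anionic N4, which carries a trifluoroacetyl group. The partner in each member is a terminal alkyne: C7 bears hydrogen, and C5 bears a methylene carbon that links the alkyne to the rest of the molecule. In both reactions two bonds form, C6-C7 and N4-C5, and no bond breaks as drawn. C6-N8 drops to a single bond, and C7-C5 drops to a double bond. The nitrogen-nitrogen bond stays in place.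

The one change between the members lies on the methylene carbon of the alkyne. The trifluoromethyl member has a trifluoromethyl group there, and the oxazol-2-yl member has an oxazole ring joined through the carbon between its oxygen and its nitrogen. This group stands on the atom next to C5, and none of its own bonds changes as drawn. The trifluoroacetyl group on N4 is common to both members. Each product holds a five-membered ring of three carbons and two adjacent nitrogens. One nitrogen bears the methyl group, the other bears the trifluoroacetyl group, and the ring's carbon-carbon double bond carries the methylene carbon with the varied group.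

Every barrier below is an electronic energy in the gas phase; both members' barriers are counted from the separated molecules; each structure is the one optimised at B3LYP-D3(BJ)/def2-SVP, whatever the level of its energy; at 1.0 kcal/mol or less a gap counts as too close to call.

The barriers at B3LYP-D3(BJ)/def2-SVP are 7.8 kcal/mol for the trifluoromethyl member and 5.3 kcal/mol for the oxazol-2-yl member; the gap is 2.5 kcal/mol, and the lower barrier is the oxazol-2-yl member's.

At B3LYP-D3(BJ)/def2-TZVP the barrier is 13.0 kcal/mol for the trifluoromethyl member and 10.8 kcal/mol for the oxazol-2-yl member; between the two lies a gap of 2.2 kcal/mol, the oxazol-2-yl member being the lower.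

The change from B3LYP-D3(BJ)/def2-SVP to B3LYP-D3(BJ)/def2-TZVP moves the trifluoromethyl member's barrier by +5.2 kcal/mol and the oxazol-2-yl member's by +5.5 kcal/mol; with its sign, as the oxazol-2-yl member's barrier less the trifluoromethyl member's, the gap reads -2.5 kcal/mol and then -2.2 kcal/mol: a move of 0.3 kcal/mol.

With 150 pairs of 171 reactions of this class counted, 4.1 kcal/mol is the median size of a barrier's move and 0.2 kcal/mol that of a gap's; eight of ten gaps move by 0.7 kcal/mol or less; of the 104 pairs whose gap is called at B3LYP-D3(BJ)/def2-SVP, the order at B3LYP-D3(BJ)/def2-TZVP is the same in 94, the reverse in 1 and too close to call in 9; the class's count takes in this pair too.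

Where a further pair of the class comes in, the estimate of the gap at B3LYP-D3(BJ)/def2-TZVP is the gap at B3LYP-D3(BJ)/def2-SVP, to within 0.7 kcal/mol in eight cases of ten; a barrier by itself moves by 4.1 kcal/mol in the median, at least twice as far as a gap (0.2 kcal/mol); these numbers leave aside how near either level comes to the truth.

For this pair the gap's move is 0.3 kcal/mol: within the 0.7 kcal/mol that covers eight cases of ten; the pair's order holds: the oxazol-2-yl member has the lower barrier at B3LYP-D3(BJ)/def2-SVP and at B3LYP-D3(BJ)/def2-TZVP.

How often such an estimate holds was counted on some computed cases of the class; for further cases it may hold less often.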